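The forecaster could see this much: `C[SiH:5](C)[C@H:9]1[CH:4]=[CH:6][CH:7]=[C:2]1c1ccccc1F>>C[SiH:5](C)[C@@H:4]1[CH:9]=[C:2](c2ccccc2F)[CH:7]=[CH:6]1`. It was told the level, the medium and which bonds change. It could see no length, no bond order and no energy from the calculation.

What can be read off the drawing alone? The ring has five carbons: C9, C4, C6, C7 and C2. On the left, the dimethylsilyl group sits through its silicon, Si5, on C9, which also bears one hydrogen. A fluorophenyl group stands on C2, the neighbour of C9 on one side, and C4 is the neighbour on the other side. C4-C6 and C7-C2 are drawn double. On the right, Si5 sits on C4, and the fluorophenyl group has stayed on C2. So Si5-C4 forms and Si5-C9 breaks. In the ring, C9-C2 and C6-C7 rise to double bonds, while C4-C6 and C7-C2 drop to single bonds.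

As drawn, from left to right, this step is a [1,5]-sigmatropic shift of a silyl group around a cyclopentadiene ring.

Someone with only this drawing has three things to guess: the height of the barrier, the lengths of the two bonds to silicon at the saddle point, and the position of that saddle point along the path. The forecaster reasoned that the large, diffuse valence orbitals of silicon should let it bridge two adjacent ring carbons. It expected a shift of silicon to be much easier than a walk of hydrogen or alkyl. The forecaster thought the fluorophenyl group should lower the barrier slightly by spreading some negative charge. From this it guessed a figure for the free energy barrier. The forecaster judged the step to be almost degenerate. It concluded that the transition state should be central. It expected the two bonds to Si5 to have comparable lengths and to be stretched beyond a normal silicon-carbon bond while staying in bonding contact.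

What has to be known about the bond that breaks? Its length at each point of the path is the plain test. The optimised structure has Si5-C9 at 1.94 Å at the reactant end of the path. Next comes Si5-C9 at 2.18 Å at the transition state. The forecast of 2.35 Å for Si5-C9 came out 0.17 Å too long.

And the bond that forms? The path ends on Si5-C4 at 1.93 Å at the product end of the path, and the saddle point shows Si5-C4 at 2.19 Å at the transition state. The forecast of 2.35 Å for Si5-C4 came out 0.16 Å too long.

Lengths leave open how much bonding each contact holds. By bond order is meant the Wiberg bond order in the IAO basis, by charge the IAO charge, at B3LYP-D3(BJ)/def2-SVP. In the calculation the two contacts carry a bond order of 0.38 for Si5-C4 at the transition state and a bond order of 0.40 for Si5-C9. How far along the way is each of them? Si5-C4 has covered 48% of the way to its product bond order, and Si5-C9 has covered 51% of the way to its product bond order. On average the two forming and breaking bonds stand at 49% of their change in bond order. The blind forecast that the transition state would be central holds: the transition state is central. At the transition state, Si5-C9 and Si5-C4 are about equally far along. Along the path Si5-C9 and Si5-C4 change together, and along the path the bonds change in one stage.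

What has the ring done by that point? For the pair drawn double on the right, the saddle point has a bond order of 1.29 for C9-C2 at the transition state and a bond order of 1.47 for C6-C7. For the pair drawn double on the left, it has a bond order of 1.33 for C4-C6 and a bond order of 1.37 for C7-C2.

Where does the charge sit on the way? On the silicon the calculation has 0.97 e on Si5 at the reactant end of the path and then 1.00 e on Si5 at the transition state. The carbon of the old bond shows -0.36 e on C9 at the reactant end of the path and then -0.24 e on C9 at the transition state. The carbon of the new bond shows -0.15 e on C4 at the reactant end of the path and then -0.24 e on C4 at the transition state.

Only now does energy enter. The level is ωB97M-V/def2-TZVP//B3LYP-D3(BJ)/def2-SVP in the gas phase and the energies are given in free energy (harmonic, 1 M), unless something else is named; a barrier is counted from the minimum at the reactant end of the path. Do the two ends of the step sit level? The calculation arrives at a reaction energy in free energy (harmonic, 1 M) between the minima at the two ends of the path at ωB97M-V/def2-TZVP//B3LYP-D3(BJ)/def2-SVP in the gas phase that comes to 0.1 kcal/mol.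

What does a continuum around the molecule do to the barrier? Going from the gas phase to a conductor-like polarizable continuum model of acetonitrile at B3LYP-D3(BJ)/def2-SVP, in electronic energy, moves the barrier, counted from the reactant at its lowest located minimum, by 0.9 kcal/mol, which counts as about the same. Going from the gas phase to the SMD (solvation model based on density) continuum model of acetonitrile at B3LYP-D3(BJ)/def2-SVP, in electronic energy, lowers the barrier, counted from the reactant at its lowest located minimum, by 1.2 kcal/mol. Going from the gas phase to a conductor-like polarizable continuum model of toluene at B3LYP-D3(BJ)/def2-SVP, in electronic energy, moves the barrier, counted from the reactant at its lowest located minimum, by 0.5 kcal/mol, which counts as about the same. Going from the gas phase to the SMD (solvation model based on density) continuum model of toluene at B3LYP-D3(BJ)/def2-SVP, in electronic energy, moves the barrier, counted from the reactant at its lowest located minimum, by 0.6 kcal/mol, which counts as about the same.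

The last thing to know is what the calculation gives for the climb itself. With the saddle point and the minima on both sides kept as optimised at B3LYP-D3(BJ)/def2-SVP, the barrier in free energy (harmonic, 1 M) above the minimum at the reactant end of the path in the gas phase comes to 15.2 kcal/mol at B3LYP-D3(BJ)/def2-SVP, 15.2 kcal/mol at B3LYP-D3(BJ)/def2-TZVP, 12.4 kcal/mol at PBE0-D3(BJ)/def2-TZVP, 15.2 kcal/mol at ωB97X-D/def2-SVP and 13.5 kcal/mol at ωB97M-V/def2-TZVP. The blind forecast of 16.0 kcal/mol for the barrier in free energy (harmonic, 1 M) above the minimum at the reactant end of the path at ωB97M-V/def2-TZVP//B3LYP-D3(BJ)/def2-SVP in the gas phase came out 2.5 kcal/mol too high.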